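`O=[c:1]1[o:4][c:8](-c2ccc(-c3cc(F)cc(F)c3)o2)[n:3][s:5]1>>O=[C:1]=[O:4].Fc1cc(F)cc(-c2ccc([C:8]#[N+:3][S-:5])o2)c1`

`CC(C)(C)c1ccc(-[c:8]2[n:3][s:5][c:1](=O)[o:4]2)o1>>CC(C)(C)c1ccc([C:8]#[N+:3][S-:5])o1.O=[C:1]=[O:4]`

Read from left to right, both reactions drawn here are of one class: each is a loss of carbon dioxide from a 1,3,4-oxathiazol-2-one to a nitrile sulfide.

The single change between the two structures is the group on the furan ring: the 3,5-difluorophenyl member carries a 3,5-difluorophenyl group at the position where the tert-butyl member carries a tert-butyl group. Each reactant is a five-membered heterocycle joined through C8 to that furan ring. Going round the heterocycle from C1, the atoms are O4, C8, N3 and S5, and S5 closes the ring back to C1. C1 also bears an exocyclic carbonyl oxygen. Of the two furan carbons bonded to the furan oxygen, one holds C8 and the other holds the changed group. Three furan ring atoms lie between that group and C8. The group is thus further off from the reacting atoms: it stands neither on an atom that gains or loses a bond nor next to one.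

In both reactions, two bonds break, C8-O4 and S5-C1, and no bond forms between atoms that were apart. C1-O4 rises to a double bond, and C8-N3 rises to a triple bond. C1 and O4 leave with the carbonyl oxygen as carbon dioxide. The other product keeps the furan ring and its group, and C8 stays on the furan ring at the head of a chain of C8, N3 and S5, with a formal positive charge on N3 and a formal negative charge on S5.

The zero of both barriers is the reactant at its lowest located minimum; which barrier is the lower is said only for gaps over 1.0 kcal/mol; every barrier below is an electronic energy in the gas phase; each structure is the one optimised at B3LYP-D3(BJ)/def2-SVP, whatever the level of its energy.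

For the 3,5-difluorophenyl member the barrier at M06-2X/def2-TZVP is 42.8 kcal/mol, for the tert-butyl member it is 41.5 kcal/mol: the tert-butyl member has the lower barrier, by 1.3 kcal/mol.

The 3,5-difluorophenyl member comes to a barrier of 43.9 kcal/mol at ωB97M-V/def2-TZVP, the tert-butyl member to one of 42.1 kcal/mol; between the two lies a gap of 1.8 kcal/mol, the tert-butyl member being the lower.

The 3,5-difluorophenyl member's barrier moves by +1.1 kcal/mol from M06-2X/def2-TZVP to ωB97M-V/def2-TZVP, the tert-butyl member's by +0.6 kcal/mol; the gap between the two, counted as the tert-butyl member's barrier less the 3,5-difluorophenyl member's, changes from -1.3 kcal/mol to -1.8 kcal/mol, by 0.5 kcal/mol.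

Across 189 counted pairs of 157 reactions in this class, barriers move by 1.1 kcal/mol in the median, gaps by 0.1 kcal/mol, each taken without its sign; in eight of ten pairs the gap moves by 0.3 kcal/mol at most; counted over the 97 pairs whose gap is called at M06-2X/def2-TZVP: the same order at ωB97M-V/def2-TZVP in 96, the other order in none, too close to call in 1; this pair is one of those counted.

If a further pair of this class is in question, the gap at M06-2X/def2-TZVP stands for the gap at ωB97M-V/def2-TZVP, give or take 0.3 kcal/mol in eight cases of ten; the barriers themselves move at least twice as far: 1.1 kcal/mol in the median against 0.1 kcal/mol; these numbers leave aside how near either level comes to the truth.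

Worked on this pair: a move of 0.5 kcal/mol, beyond the allowance of 0.3 kcal/mol; the pair's order holds: the tert-butyl member has the lower barrier at M06-2X/def2-TZVP and at ωB97M-V/def2-TZVP.

How often such an estimate holds was counted on some computed cases of the class; for further cases it may hold less often.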